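Start with what sits where in `O=[N+]([O-])c1ccc([C:9]#[N+:4][CH2-:6])cc1.C[C:7]#[CH:3]>>C[C:7]1=[CH:3][C:9](c2ccc([N+](=O)[O-])cc2)=[N:4][CH2:6]1`. In the first reactant C9 carries the ring with the nitro group, N4 is bonded to C9, and C6 on the other side of N4 is a bare methylene carbon with the formal negative charge. In the second reactant C7 carries the methyl group and C3 carries one hydrogen. C9-C3 and C6-C7 are the two bonds that form, so a five-membered ring closes. In the drawn product C6 is a methylene carbon between N4 and C7, with double bonds at C9-N4 and C3-C7.

The step drawn here, read from left to right, is a 1,3-dipolar cycloaddition of a nitrile ylide to an alkyne.

The forecaster reasoned that propyne was a poor electrophile. The methyl group on C7 should raise the alkyne's empty orbital slightly. The pairing should be an imperfect match, and that should keep some barrier in place. The forecaster expected the nitroaryl group on C9 to spread the ylide's negative charge into the nitro group. That should temper the dipole and lift the barrier. The forecaster argued that the charge-separated ylide was a high-energy starting point. The product should gain conjugation between the new imine and the nitroaryl ring. Losing the nitro group's stabilisation of the ylide should trim the energy released slightly. The reaction energy should be negative all the same.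

Now the climb. The setting, unless another is named: electronic energy, ωB97M-V/def2-TZVP//B3LYP-D3(BJ)/def2-SVP, the gas phase, with a barrier measured from the separated molecules. The saddle point comes out with a barrier of 10.3 kcal/mol in electronic energy above the separated molecules at ωB97M-V/def2-TZVP//B3LYP-D3(BJ)/def2-SVP in the gas phase. The blind forecast of 12.0 kcal/mol for the barrier in electronic energy above the separated molecules at ωB97M-V/def2-TZVP//B3LYP-D3(BJ)/def2-SVP in the gas phase turned out 1.7 kcal/mol too high, which counts as a hit.

Separated molecules are one zero, and the complex at the reactant end of the path is another. That second count comes to a barrier of 15.1 kcal/mol in electronic energy above the complex of the two partners at ωB97M-V/def2-TZVP//B3LYP-D3(BJ)/def2-SVP in the gas phase. The two zeros can also be compared on the level that the geometries came from. Counted from the complex of the two partners the barrier in electronic energy at B3LYP-D3(BJ)/def2-SVP in the gas phase is 6.2 kcal/mol higher than counted from the separated molecules. The depth of the complex is no sharp number here: in a double-zeta basis close partners borrow each other's basis functions, and that lowers both the complex and the transition state by a few kcal/mol against the separated molecules.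

Next, keep the structures and change the method. Level after level on the same structures (the saddle point and the minima on both sides, from B3LYP-D3(BJ)/def2-SVP), the barrier in electronic energy above the separated molecules in the gas phase reads 7.2 kcal/mol at B3LYP-D3(BJ)/def2-SVP, 5.7 kcal/mol at B3LYP-D3(BJ)/6-31G(d), 6.4 kcal/mol at PBE0-D3(BJ)/def2-SVP, 11.4 kcal/mol at ωB97X-D/def2-TZVP and 10.3 kcal/mol at ωB97M-V/def2-TZVP. Taken one at a time, going from B3LYP-D3(BJ)/def2-SVP to B3LYP-D3(BJ)/6-31G(d)//B3LYP-D3(BJ)/def2-SVP, in electronic energy in the gas phase, lowers the barrier, counted from the separated molecules, by 1.5 kcal/mol. Likewise, going from B3LYP-D3(BJ)/def2-SVP to PBE0-D3(BJ)/def2-SVP//B3LYP-D3(BJ)/def2-SVP, in electronic energy in the gas phase, moves the barrier, counted from the separated molecules, by 0.8 kcal/mol: the two values count as about the same. The third comparison: going from B3LYP-D3(BJ)/def2-SVP to ωB97X-D/def2-TZVP//B3LYP-D3(BJ)/def2-SVP, in electronic energy in the gas phase, raises the barrier, counted from the separated molecules, by 4.2 kcal/mol.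

Continuum solvent comes last. Going from the gas phase to the SMD (solvation model based on density) continuum model of toluene at B3LYP-D3(BJ)/def2-SVP, in electronic energy, raises the barrier, counted from the separated molecules, by 1.2 kcal/mol. In the same way, going from the gas phase to the SMD (solvation model based on density) continuum model of acetonitrile at B3LYP-D3(BJ)/def2-SVP, in electronic energy, raises the barrier, counted from the separated molecules, by 1.7 kcal/mol. With the other model, going from the gas phase to a conductor-like polarizable continuum model of acetonitrile at B3LYP-D3(BJ)/def2-SVP, in electronic energy, raises the barrier, counted from the separated molecules, by 1.9 kcal/mol.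

Now where the step leads. As to the overall energy change, the blind forecast of -55.0 kcal/mol for the reaction energy in electronic energy between the separate, relaxed molecules of the two sides at ωB97M-V/def2-TZVP//B3LYP-D3(BJ)/def2-SVP in the gas phase turned out 42.3 kcal/mol too high. The two sides show a -97.3 kcal/mol reaction energy in electronic energy between the separate, relaxed molecules of the two sides at ωB97M-V/def2-TZVP//B3LYP-D3(BJ)/def2-SVP in the gas phase. The path has a -92.5 kcal/mol reaction energy in electronic energy between the minima at the two ends of the path at ωB97M-V/def2-TZVP//B3LYP-D3(BJ)/def2-SVP in the gas phase. The geometry's method gives a -87.4 kcal/mol reaction energy in electronic energy between the minima at the two ends of the path at B3LYP-D3(BJ)/def2-SVP in the gas phase.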